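Three bonds have to change in `C[C:8](CC1OCCO1)([CH3:3])[N+:7](=[O:6])[O-:2]>>C[C:8](CC1OCCO1)=[CH2:3].[N:7](=[O:6])[OH:2]`: H3-O2 forms, while H3-C3 and C8-N7 break. The step drawn here, read from left to right, is a five-centre loss of nitrous acid from a nitroalkane. In the reactant `C[C:8]([CH3:3])(CC1OCCO1)[N+:7](=[O:6])[O-:2]`, C8 carries no hydrogen and is bonded to four groups: the nitro nitrogen N7, the methyl carbon C3, another methyl group, and a methylene group that links it to a five-membered ring of three carbons and two oxygens. That methylene group is attached to the ring carbon lying between the two oxygens. N7 bears a formal positive charge, a double bond to O6 and a single bond to O2, and O2 bears the formal negative charge. H3 is one of the three hydrogens on C3. The atoms H3, C3, C8, N7 and O2 form an unbroken chain as drawn. In the alkene `[CH2:3]=[C:8](C)CC1OCCO1`, C3-C8 rises to a double bond and C3 is a terminal methylene carbon. In the nitrous acid `[O:6]=[N:7][OH:2]`, O2 bears the former H3, and neither N7 nor O2 carries a formal charge. Gas phase, electronic energies, barriers from the reactant at its lowest located minimum; the geometries come from B3LYP-D3(BJ)/def2-SVP. This step's barrier reads 43.1 kcal/mol at B3LYP/def2-SVP and 43.3 kcal/mol at B3LYP-D3(BJ)/def2-SVP, a move by +0.2 kcal/mol. In its class 94 steps are computed alike, median move +0.4 kcal/mol; eight of ten moves range from -0.3 kcal/mol to +1.1 kcal/mol: this step lies inside that span. At +0.4 kcal/mol the class's median move adds little, so the allowance matters most; for a next step computed alike, put the B3LYP-D3(BJ)/def2-SVP barrier at the B3LYP/def2-SVP barrier plus the class's median, allowance 0.7 kcal/mol: eight of ten or more of the counted steps lay inside. Left as it stands, this step's 43.1 kcal/mol at B3LYP/def2-SVP lies 0.2 kcal/mol from its barrier at B3LYP-D3(BJ)/def2-SVP; the sum comes to 43.5 kcal/mol with the median, 0.2 kcal/mol away: within the allowance. This step is not among the 94 steps counted.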